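`[CoH:5]<-1(<-[C-]#[O+])(<-[P:2](C)(C)C)(<-[CH:6](=[CH2:3]1)COc1c(cccc1Cl)C(c1cccnc1)=O)<-[C-:1]#[O+]`

The organic partner is an allyl aryl ether, and you find its alkene, C3-C6, held side-on on Co5, beside the hydride H5. C3 is the terminal carbon, and C6 carries the aryloxymethyl arm, whose ring bears a chlorine and a pyridyl ketone on either side of the carbon that holds the ether oxygen. Here is the step: `[CoH:5]<-1(<-[C-]#[O+])(<-[P:2](C)(C)C)(<-[CH:6](=[CH2:3]1)COc1c(cccc1Cl)C(c1cccnc1)=O)<-[C-:1]#[O+]>>[Co:5](<-[P:2](C)(C)C)([CH2:3][CH2:6]COc1c(C(c2cnccc2)=O)cccc1Cl)(<-[C-:1]#[O+])<-[C-]#[O+]`. Arrows mark ligand atoms that lend electrons to the metal, and neighbouring carbons with arrows are held side-on as one unit. At the start Co5 carries trimethylphosphine and two carbon monoxide ligands. What happens here? What happens here is a hydride shift from cobalt to the inner carbon of a bound alkene. C6-H5 forms while Co5-H5 and Co5-C6 turn into an agostic contact. In the drawing of the end you see C3 bonded to Co5 as an alkyl, C6 carrying the former H5 and the arm, and the phosphine and both carbonyls still on the metal. A neural network potential named OrbMol v2 supplied both geometries and energies; OrbMol v2 imitates ωB97M-V/def2-TZVPD, and a small network trained at this level on similar steps corrected both geometries and energies. All three points were calculated with paired spins, as a singlet.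

The forecaster had the drawing, the kind of step, the method and a note on the starting form, and no number. The forecaster read the start as a saturated metal and the end as an unsaturated alkyl, and it reasoned that the lost metal-alkene and metal-hydride bonds were repaid by a metal-carbon bond and the strong C6-H5 bond. It expected a side-on contact from a neighbouring carbon-hydrogen bond, or perhaps from the ether oxygen, to return part of the lost electron count, and it judged the energy change roughly balanced and slightly downhill. It reasoned that the alkene had first to turn into line with Co5-H5, and that this turn weakened back-donation from the metal and added to the barrier. It judged that the electron-rich phosphine held the alkene more firmly and brought some crowding beside H5, yet it recalled that hydrogen migration on cobalt was usually easy, and it settled on a moderate barrier. It expected delivery to the substituted carbon C6 to be slightly harder than delivery to a terminal carbon, though it judged that the arm mostly stayed out of the way. The forecaster expected a tight saddle point with H5 still largely bound to cobalt, Co5-H5 only modestly stretched and C6-H5 still long.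

Now to the calculation. Barriers are counted from the starting form, in gas-phase electronic energy. The step takes a climb of 11.2 kcal/mol to the saddle point. One initial conformer underlies the barrier. Where does it finish? The end lies 2.0 kcal/mol above the start, and that leaves 9.2 kcal/mol for the reverse step. Electronic energies include no zero-point energy, and a hydrogen moves in this step.

Turn next to the geometry. Is H5 still on cobalt at the transition state? Co5-H5 is 1.50 Å in the transition structure, against 1.47 Å in the first minimum and 1.75 Å in the second minimum. How far has it travelled toward C6? C6-H5 is 1.64 Å in the transition state and 1.17 Å in the second minimum. What about the metal's hold on that carbon? In the first minimum Co5-C6 is 2.03 Å, at the transition state 2.08 Å, in the second minimum 2.21 Å. Has the alkene begun to feel the shift? C6-C3 stands at 1.41 Å at the saddle, against 1.40 Å in the first minimum and 1.50 Å in the second minimum. And the new alkyl bond? At the saddle point Co5-C3 is 2.04 Å, in the second minimum 1.96 Å. What angle do you read at the metal? At the saddle point the angle C3-Co5-H5 comes to 86°. Do the other ligands move? At the saddle point Co5-P2 measures 2.21 Å; it is 2.17 Å in the first minimum and 2.22 Å in the second minimum, and at the transition state Co5-C1 stands at 1.77 Å; it is 1.81 Å in the first minimum and 1.75 Å in the second minimum. How does the alkene sit on its way? At the start the alkene lies across the line from Co5 to H5, and at the transition state it is still partly turned. And the phosphine? At the start P2 stands beside H5 on Co5, and at the end it still stands beside H5. Though it is not drawn, at the end H5 and C6 are still held by Co5, an agostic contact.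

How did the forecast fare on energy? The forecast of 13.0 kcal/mol for the barrier proved 1.8 kcal/mol too high, and the guess for the end minus the start, -3.0 kcal/mol, came out 5.0 kcal/mol too low. And on the saddle point? On C6-H5 in the transition state the forecaster offered 1.70 Å, which is 0.06 Å too long, and the guess of 1.50 Å for Co5-H5 at the saddle point met the computed value.

What lies outside this picture? Forms with the ligands rearranged were not computed, and no other reactive group of the molecule was examined. This is one step of the cycle, from a complex taken as already formed. Which carbon ends on cobalt was set by the drawing and not found by the calculation.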